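`CC(=O)OC[c:2]1[c:6]([O:5][CH2:3][CH:4]=[CH2:13])[cH:12][cH:9][cH:1][cH:10]1`

At the reactant end of the path stands a benzene ring with two neighbouring substituents. C6 bears O5, and O5 bears an allyl chain of three carbons, C3, C4 and C13, with the double bond between C4 and C13. C2, next to C6, bears a methylene group that leads on to an acetate ester. C12, the other ring neighbour of C6, bears a hydrogen. The reaction as drawn is `CC(=O)OC[c:2]1[c:6]([O:5][CH2:3][CH:4]=[CH2:13])[cH:12][cH:9][cH:1][cH:10]1>>CC(=O)OC[C:2]1=[CH:10][CH:1]=[CH:9][C@@H:12]([CH2:13][CH:4]=[CH2:3])[C:6]1=[O:5]`.

As drawn, from left to right, this step is a Claisen-type [3,3]-sigmatropic rearrangement of an allyl vinyl or allyl aryl ether, sulfide or amine.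

The drawing names two bonds: O5-C3 breaks and C12-C13 forms. The allyl chain passes from oxygen to a ring carbon and is attached now through its other end, C13. Along the chain, C3-C4 rises to a double bond and C4-C13 drops to a single bond. C6-O5 rises to a double bond, and C6 becomes a ketone carbon. In the ring, C12-C6, C6-C2 and C12-C9 each drop to a single bond, C9-C1 and C2-C10 each rise to a double bond, and C1-C10 drops to a single bond. C12 keeps its hydrogen and now bears the chain as well. The ring of the drawn product has six members.

The six atoms C12, C6, O5, C3, C4 and C13 make up the ring in which the two bonds form and break, and at the saddle point the calculation has them in a chair. For the path itself, energies are given in electronic energy at B3LYP-D3(BJ)/def2-SVP in the gas phase, unless something else is named, and a barrier is counted from the minimum at the reactant end of the path. Likewise, bond orders are Wiberg bond orders in the IAO basis and charges are IAO charges.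

The two bonds to watch are C12-C13 and O5-C3. At 50% of the stretch of the path in which the bonds change the electronic energy at B3LYP-D3(BJ)/def2-SVP in the gas phase is 29.5 kcal/mol above the minimum at the reactant end of the path, with C12-C13 at 2.27 Å (bond order 0.31), O5-C3 at 2.11 Å (0.32).

Where does the transition state lie? The transition state lies at 54% of the stretch of the path in which the bonds change.

How high is the barrier at that saddle point? The climb comes out as a 29.6 kcal/mol barrier in electronic energy above the minimum at the reactant end of the path at B3LYP-D3(BJ)/def2-SVP in the gas phase. Beside it stands a 36.5 kcal/mol barrier in electronic energy above the minimum at the reactant end of the path at ωB97M-V/def2-TZVP//B3LYP-D3(BJ)/def2-SVP in the gas phase.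

How far have the two bonds come at the transition state? The two forming and breaking bonds have made 54% of their change in bond order at the transition state, on average: by that measure (under 40% early, over 60% late) it is central; where it lies on the way, in per cent of the stretch, is another measure.

Do the two bonds change together or one after the other? Along the path O5-C3 changes before C12-C13. In figures, O5-C3 reaches half of its change at 38% of the stretch of the path in which the bonds change, and C12-C13 reaches half of its change at 62% of that stretch. Along the path the bonds change in one stage.

The atoms to look at next are again C12 and C13, O5 and C3. At 74% of the stretch of the path in which the bonds change the electronic energy at B3LYP-D3(BJ)/def2-SVP in the gas phase is 26.4 kcal/mol above the minimum at the reactant end of the path, with C12-C13 at 1.99 Å (bond order 0.60), O5-C3 at 2.34 Å (0.12).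

At 74% of that stretch the path is not yet at its end: the energy there lies 16.7 kcal/mol above the minimum at the product end of the path. For the whole step the calculation arrives at a reaction energy in electronic energy between the minima at the two ends of the path at B3LYP-D3(BJ)/def2-SVP in the gas phase that comes to 9.7 kcal/mol.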